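We begin at the reactant end of the path, where the board holds two molecules: the azide `[N-]=[N+]=Nc1ccc(Cl)cc1` and the alkene `C=C(C)NC(C)=O`. With labels on the reacting atoms, the step we want to follow is `Clc1ccc([N:3]=[N+:5]=[N-:2])cc1.CC(=O)N[C:6](C)=[CH2:1]>>CC(=O)N[C@@:6]1(C)[N:2]=[N:5][N:3](c2ccc(Cl)cc2)[CH2:1]1`.

As drawn, from left to right, this step is a 1,3-dipolar cycloaddition of an azide to an alkene.

Let us read the labels off the drawing. N3 is the azide nitrogen that carries the benzene ring, and that ring bears a chlorine at the para position. N5 is the central nitrogen of the azide, and N2 is its terminal nitrogen. On the alkene, C1 is the methylene end, and C6 carries a methyl group and the amide nitrogen. The amide group and the chlorine are drawn alike on both sides of the arrow.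

Two bonds form, N3-C1 and N2-C6. In the drawing, C1-C6 drops to a single bond, and N3-N5 drops to a single bond as well. The drawn product holds a ring of five atoms. Going round that ring, we meet N3, N5, N2, C6 and C1.

We agree on our terms at the board: the level is B3LYP-D3(BJ)/def2-SVP in the gas phase, the energies are given in electronic energy and a barrier is counted from the complex of the two partners, unless something else is named. Likewise, by bond order is meant the Wiberg bond order in the IAO basis, by charge the IAO charge.

Now we walk along the path toward the product end. Our eyes go to N3 and C1, and to N2 and C6. In the calculation, the point at 25% of the stretch of the path in which the bonds change has an electronic energy at B3LYP-D3(BJ)/def2-SVP in the gas phase of 21.3 kcal/mol above the complex of the two partners, with 2.26 Å for N3-C1 (bond order 0.18), 2.34 Å for N2-C6 (0.16).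

Where does the transition state lie? The transition state lies at 41% of the stretch of the path in which the bonds change.

How high is that saddle point? The calculation gives a barrier of 23.8 kcal/mol at B3LYP-D3(BJ)/def2-SVP in the gas phase, in electronic energy, above the complex of the two partners. Beside it stands a barrier of 27.1 kcal/mol at ωB97M-V/def2-TZVP//B3LYP-D3(BJ)/def2-SVP in the gas phase, in electronic energy, above the complex of the two partners.

How far have the two forming bonds come at the transition state? Early or late is judged here by the bond orders: on average the two forming bonds have come 35% of their way at the transition state (early under 40%, late over 60%), which makes it early; the place on the way, in per cent of the stretch, is a second measure.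

Do N3-C1 and N2-C6 change one after the other, or do they move as a pair? Along the path N3-C1 and N2-C6 change together.

We carry on past the saddle point, and our eyes return to N3 and C1, and to N2 and C6. On the computed path, the point at 96% of the stretch of the path in which the bonds change has an electronic energy at B3LYP-D3(BJ)/def2-SVP in the gas phase of 7.3 kcal/mol below the complex of the two partners, with 1.56 Å for N3-C1 (bond order 0.91), 1.62 Å for N2-C6 (0.87).

The point at 96% of that stretch is not the path's end: its energy stands 10.8 kcal/mol above the minimum at the product end of the path. For the step as a whole, we have a reaction energy of -18.1 kcal/mol at B3LYP-D3(BJ)/def2-SVP in the gas phase, in electronic energy, between the minima at the two ends of the path.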